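The forecaster thought of a five-membered ring with two oxygens next to each other the moment it saw `[CH2:1]=[O+:5][O-:4].CC(=O)O[CH:7]=[C:6](C)C>>CC(=O)O[C@@H:7]1[CH2:1][O:5][O:4][C:6]1(C)C`. As drawn, from left to right, this step is a 1,3-dipolar cycloaddition of a carbonyl oxide to an alkene. Partner A is `[CH2:1]=[O+:5][O-:4]`, which bears C1, O4 and O5, and partner B is `CC(=O)O[CH:7]=[C:6](C)C`, which bears C6 and C7.

Let us stay with the drawing for a moment and read off what has to happen. C1, the methylene end of the dipole, has to reach C7, the carbon that carries the acetoxy group. O4, the terminal oxygen, has to reach C6, the carbon that carries the two methyl groups. Two bonds form, C1-C7 and O4-C6, and the ring that closes holds C1, O5, O4, C6 and C7. Both C1-O5 and C7-C6 are drawn double on the left, and each drops to a single bond.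

Now we follow the forecaster from there. The forecaster reasoned that two methyl groups would make C6 a poor site for a new carbon-carbon bond. It thought the slimmer oxygen end would tolerate that carbon better. It concluded that O4-C6 should be the longer of the two forming bonds at the transition state and that C1-C7 should be the shorter. For the energy the forecaster argued that the dipole would be highly reactive and that the step would be very exothermic. It expected a small barrier from those two points. It expected the transition state to sit early on the path with both new bonds still long next to their final lengths.

With all that on the board, we turn to the calculation. The saddle point it delivers has a single imaginary frequency of 251i cm-1, and along the path the bonds change in one stage. Let us take the distances one new bond at a time, starting from the finished ring. There we have a C1-C7 distance of 1.54 Å at the product end of the path. Going back to the saddle point, we find a C1-C7 distance of 2.37 Å at the transition state. The forecast of 2.15 Å for C1-C7 came out 0.22 Å too short. For the other new bond, the ring gives us an O4-C6 distance of 1.44 Å at the product end of the path. The optimised saddle point has an O4-C6 distance of 2.44 Å at the transition state. The forecast of 2.40 Å for O4-C6 came out 0.04 Å too short, which counts as a hit.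

How far have the bonds come at the saddle point? By bond order is meant the Wiberg bond order in the IAO basis, by charge the IAO charge, at B3LYP-D3(BJ)/def2-SVP. We write down a bond order of 0.24 for C1-C7 at the transition state and a bond order of 0.16 for O4-C6. The two bonds drawn double on the left stand at a bond order of 1.42 for C1-O5 and a bond order of 1.59 for C7-C6. In terms of progress, C1-C7 has made 23% of its change in bond order, and O4-C6 has made 17% of its change in bond order. The two forming bonds have made 20% of their change in bond order on average. The blind forecast that the transition state would be early holds: the saddle point is early. Beside this we note a synchronicity of 0.85 at the transition state.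

Next come the energies, and unless something else is named, an energy here is an enthalpy at ωB97M-V/def2-TZVP on geometries from B3LYP-D3(BJ)/def2-SVP in the gas phase, and a barrier is counted from the separated molecules. Looking at the frontier orbitals of our two partners, the gap from the HOMO of partner B to the LUMO of partner A at B3LYP-D3(BJ)/def2-SVP, 3.8 eV, is smaller than the gap from the HOMO of partner A to the LUMO of partner B at B3LYP-D3(BJ)/def2-SVP, 6.5 eV. The charge at the saddle point runs the same way: partner B has given up 0.10 e of charge at the transition state, and partner A has taken up 0.10 e of charge at the transition state. What does it cost to bend the partners into their saddle-point shapes? The electronic distortion energy of partner A at B3LYP-D3(BJ)/def2-SVP in the gas phase, 4.2 kcal/mol, and that of partner B, 4.2 kcal/mol, are about the same. Opposite that cost we write an electronic interaction energy of -15.9 kcal/mol between the two distorted partners at the transition state at B3LYP-D3(BJ)/def2-SVP in the gas phase.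

Now the whole step, from one side of the arrow to the other. The calculation gives a reaction energy of -70.3 kcal/mol in enthalpy between the separate, relaxed molecules of the two sides at ωB97M-V/def2-TZVP//B3LYP-D3(BJ)/def2-SVP in the gas phase.

That leaves the height of the pass. From the bound pair we read a barrier in enthalpy above the complex of the two partners at ωB97M-V/def2-TZVP//B3LYP-D3(BJ)/def2-SVP in the gas phase that comes to 3.7 kcal/mol. From the starting molecules we arrive at a barrier in enthalpy above the separated molecules at ωB97M-V/def2-TZVP//B3LYP-D3(BJ)/def2-SVP in the gas phase that comes to -3.7 kcal/mol. The blind forecast of 4.0 kcal/mol for the barrier in enthalpy above the separated molecules at ωB97M-V/def2-TZVP//B3LYP-D3(BJ)/def2-SVP in the gas phase came out 7.7 kcal/mol too high. The separated molecules first bind to a complex that lies 7.4 kcal/mol below them; the saddle point lies above that complex and below the separated molecules: hence the minus sign.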